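A: Which groups sit next to the copper in this step? `[Cu:2]<-1(<-[CH:3](CN(C)C([C@]2(C[C@H]2CN)c2ccsc2)=O)=[CH2:5]1)([B:1]1OCCO1)<-[P:4](C(C)(C)C)(C(C)(C)C)C(C)(C)C>>[Cu:2]([C@@H:3](CN(C)C([C@]1(C[C@H]1CN)c1ccsc1)=O)[CH2:5][B:1]1OCCO1)<-[P:4](C(C)(C)C)(C(C)(C)C)C(C)(C)C`

B: At the start Cu2 bears tri-tert-butylphosphine and a boryl group. The third partner on the metal is a terminal alkene, held side-on through C3 and C5. C5 is the bare methylene end and C3 carries the arm, while B1 sits in a five-membered dioxaborolane ring.

A: The arm from C3 leads to a tertiary amide with a methyl group on its nitrogen. The carbonyl of that amide sits on a cyclopropane that also bears a thiophene and an aminomethyl group. What changes at the metal?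

B: In the drawing C5-B1 forms, and Cu2-B1 and Cu2-C5 break. What happens here is an insertion of an alkene into a copper-boron bond that leaves copper on the inner carbon. In the end form, C3 sits on Cu2, the phosphine stays attached through P4, and the dioxaborolane hangs from C5.

A: How were the structures obtained?

B: The coordinates and energies come from a neural network potential, OrbMol v2; OrbMol v2 aims to copy ωB97M-V/def2-TZVPD, and a small network taught at this level on like steps corrected energies and geometries alike.

A: Which paths and states went in?

B: The drawing set the direction of addition, the calculation did not choose it, and the direction with Cu2 on C5 is not part of this account. No other reactive group of the molecule was examined. All three points were calculated with paired spins, as a singlet.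

A: The forecaster was given the structures, the type of step, the method and a remark on the start, but no number. The forecaster judged the alkene only weakly held, as the strong boryl donor left copper electron-rich. It reasoned that the empty p orbital on the unhindered boron would draw density from the carbon-carbon π bond while copper gave density back into the antibonding π orbital, through a polar, four-centred saddle in which B1 slid onto C5 and copper moved toward C3. It judged the secondary carbon a slightly unfavourable seat for copper beside the very bulky phosphine, but reasoned that the same bulk destabilised the crowded start and that the single phosphine donor left copper free to flex. It expected little electronic effect from the distant amide, cyclopropane and thiophene, and so it settled on a modest barrier. It reasoned that trading a copper-boron bond and a π bond for strong carbon-boron and copper-carbon sigma bonds made the step clearly exothermic. It pictured a two-coordinate product, perhaps with a weak contact from a boryl oxygen. It expected an early to middling saddle, with the copper-boron bond stretched only modestly.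

B: What did the calculation give for the energies?

A: Gas-phase electronic energy is meant, measured from the starting form. The path holds a climb of 10.9 kcal/mol to the saddle point and a return barrier of 32.0 kcal/mol. One starting conformer stands behind the barrier. On the barrier the forecaster gave 11.0 kcal/mol, which is 0.1 kcal/mol too high.

B: And the overall energy?

A: The second minimum sits 21.1 kcal/mol below the first. On end minus start the forecaster gave -23.0 kcal/mol, which is 1.9 kcal/mol too low.

B: What do the bonds to copper do?

A: Cu2-B1 is 2.04 Å in the first minimum and 2.09 Å in the transition structure. The forecast of 2.17 Å for Cu2-B1 in the transition state proved 0.08 Å too long. Cu2-C5 is 2.02 Å in the first minimum, 2.02 Å at the saddle and 2.91 Å in the second minimum.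

B: And the new bond to boron?

A: C5-B1 is 1.56 Å in the second minimum. The saddle-point length of C5-B1 is left out, as the method fixes it less well.

B: What about the alkene carbons?

A: C3-C5 is 1.39 Å in the first minimum, 1.49 Å at the transition state and 1.54 Å in the second minimum. Cu2-C3 moves from 2.10 Å in the first minimum to 1.99 Å at the saddle and to 1.96 Å in the second minimum.

B: And the phosphine?

A: Cu2-P4 stands at 2.19 Å at the saddle, against 2.27 Å in the first minimum and 2.22 Å in the second minimum.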